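The reactant `ClC(Cl)(Cl)[C:1](=[NH:6])[O:2][CH2:7]/[CH:4]=[CH:5]/C1OCCO1` carries a trichloromethyl group on C1, and the same carbon holds the imine nitrogen N6 and the oxygen O2. From O2 the chain runs to the methylene carbon C7 and on to C4, which is double-bonded to C5. C5 bears a hydrogen and a dioxolane ring. Read in order, N6, C1, O2, C7, C4 and C5 make a chain of six atoms, and its two ends are N6 and C5.

The step as drawn is `ClC(Cl)(Cl)[C:1](=[NH:6])[O:2][CH2:7]/[CH:4]=[CH:5]/C1OCCO1>>ClC(Cl)(Cl)[C:1]([NH:6][C@@H:5](C1OCCO1)[CH:4]=[CH2:7])=[O:2]`.

What changes can be read from the two sides. N6-C5 forms and O2-C7 breaks. C1-O2 rises to a double bond and N6-C1 drops to a single bond. C7-C4 rises to a double bond and C4-C5 drops to a single bond. As drawn, from left to right, this step is a [3,3]-sigmatropic rearrangement of an allylic imidate to an amide (the Overman type).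

Several things stay open. How high is the saddle point between these two structures? From which starting point is that height counted? What becomes of the number when the level of theory changes on unchanged geometries? And where does the step end in energy?

The height comes first, and it needs a convention: barriers are counted from the reactant at its lowest located minimum; unless something else is named they are given in electronic energy, in the gas phase, at ωB97M-V/def2-TZVP//B3LYP-D3(BJ)/def2-SVP. For this saddle point the calculation has a barrier of 34.6 kcal/mol at ωB97M-V/def2-TZVP//B3LYP-D3(BJ)/def2-SVP in the gas phase, in electronic energy, above the reactant at its lowest located minimum.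

Is there a second starting point for the count? The path has an end of its own on the reactant side. Counted from there, the same saddle point carries a barrier of 33.7 kcal/mol at ωB97M-V/def2-TZVP//B3LYP-D3(BJ)/def2-SVP in the gas phase, in electronic energy, above the minimum at the reactant end of the path.

Now the geometries stay fixed and only the level of the energy changes. What does each level give? On the geometries optimised at B3LYP-D3(BJ)/def2-SVP, the saddle point's and those of the minima on both sides, the barrier in electronic energy above the reactant at its lowest located minimum in the gas phase comes to 29.0 kcal/mol at B3LYP-D3(BJ)/def2-SVP, 27.1 kcal/mol at B3LYP-D3(BJ)/6-31G(d), 28.4 kcal/mol at B3LYP-D3(BJ)/def2-TZVP, 35.1 kcal/mol at ωB97X-D/def2-TZVP and 34.6 kcal/mol at ωB97M-V/def2-TZVP.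

How far does each one lie from the level of the geometries? Staying with the functional of the geometries, from B3LYP-D3(BJ)/def2-SVP to B3LYP-D3(BJ)/6-31G(d)//B3LYP-D3(BJ)/def2-SVP the barrier, counted from the reactant at its lowest located minimum, falls by 1.9 kcal/mol; both barriers are in electronic energy in the gas phase. With the other basis set on that functional, from B3LYP-D3(BJ)/def2-SVP to B3LYP-D3(BJ)/def2-TZVP//B3LYP-D3(BJ)/def2-SVP the barrier, counted from the reactant at its lowest located minimum, moves by 0.6 kcal/mol, which counts as about the same; both barriers are in electronic energy in the gas phase. Turning to another functional, from B3LYP-D3(BJ)/def2-SVP to ωB97X-D/def2-TZVP//B3LYP-D3(BJ)/def2-SVP the barrier, counted from the reactant at its lowest located minimum, rises by 6.1 kcal/mol; both barriers are in electronic energy in the gas phase.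

Where does the step lead? The path ends at the amide `[CH2:7]=[CH:4][C@@H:5]([NH:6][C:1](=[O:2])C(Cl)(Cl)Cl)C1OCCO1`, where N6 is bonded to C5 and C7 is a methylene end.

The step has a -19.3 kcal/mol reaction energy at B3LYP-D3(BJ)/def2-SVP in the gas phase, in electronic energy, between the minima at the two ends of the path.

It also has a -16.4 kcal/mol reaction energy at ωB97M-V/def2-TZVP//B3LYP-D3(BJ)/def2-SVP in the gas phase, in electronic energy, between the minima at the two ends of the path.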